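The bonds to be made and broken are read from the labels of the reaction `c1ccc([CH:3]=[N+:5]=[N-:6])cc1.C[C:8]1=[CH:7]C(=O)OC1=O>>C[C@@:8]12C(=O)OC(=O)[C@@H:7]1[C@H:3](c1ccccc1)[N:5]=[N:6]2`. The step drawn here, read from left to right, is a 1,3-dipolar cycloaddition of a diazo compound to an alkene. Two bonds form, C3-C7 and N6-C8, and none breaks outright; C3-N5 and C7-C8 each drop to a single bond. One reactant, `[N-:6]=[N+:5]=[CH:3]c1ccccc1`, is phenyldiazomethane. Its C3 carries one hydrogen and a phenyl ring and is doubly bonded to N5, which bears a formal positive charge; N5 is in turn doubly bonded to the terminal N6, which bears a formal negative charge. The other reactant, `C[C:8]1=[CH:7]C(=O)OC1=O`, is citraconic anhydride, a five-membered cyclic anhydride whose ring holds two carbonyl groups, one ring oxygen and the double bond between C7 and C8. C7 bears one hydrogen and C8 bears a methyl group, and each of these two alkene carbons is also attached to one of the carbonyl carbons. In the pairing as drawn, the diazo carbon C3 joins the hydrogen-bearing C7, and the terminal N6 joins the methyl-bearing C8. The product `C[C@:8]12[N:6]=[N:5][C@@H:3](c3ccccc3)[C@H:7]1C(=O)OC2=O` contains a new five-membered ring of C3, N5, N6, C8 and C7, fused to the intact anhydride ring at C7 and C8. In this ring N5 and N6 carry no formal charge, C3 keeps its hydrogen and phenyl ring, C7 its hydrogen, and C8 its methyl group. C3, C7 and C8 are each drawn as stereocentres.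
Gas phase, electronic energies, barriers from the separated molecules; the geometries come from B3LYP-D3(BJ)/def2-SVP. Between B3LYP/def2-SVP and B3LYP-D3(BJ)/def2-SVP this step's barrier moves by -11.0 kcal/mol: from 16.8 kcal/mol to 5.8 kcal/mol. Eight of ten of the 633 steps of its class computed alike show a move between -10.2 kcal/mol and -6.8 kcal/mol, with a median of -8.4 kcal/mol: this step lies under the lower end of that span. What to allow for on a next step of this class computed alike: 1.8 kcal/mol around the barrier at B3LYP/def2-SVP with the class's median added, as in eight of ten or more of these steps. This step's own sum, 8.4 kcal/mol, misses its barrier at B3LYP-D3(BJ)/def2-SVP by 2.6 kcal/mol: more than the allowance.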